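The bonds come first in this answer, and they are read from the drawing of the step: `CCc1nc(C)[c:2]([Br:1])n1-c1ccc(-c2ccc(O)nn2)cc1.[Cu:4]<-1([O:3]C)<-[n]2ccc(C(C)(C)C)cc2-c2[n]1ccc(c2)C(C)(C)C>>[Cu:4]<-1(<-[n]2c(-c3[n]1ccc(C(C)(C)C)c3)cc(C(C)(C)C)cc2)([O:3]C)([c:2]1n(c(CC)nc1C)-c1ccc(cc1)-c1nnc(cc1)O)[Br:1]`. By the drawing, Cu4-C2 and Cu4-Br1 form, and C2-Br1 breaks. In kind, the step is an oxidative addition of an aryl halide to a neutral copper complex. The ligands of Cu4 at the start include di-tert-butylbipyridine and methoxide. Both energies and geometries come from a neural network potential, OrbMol v2.

On the organic partner, Br1 sits on C2, a carbon of an imidazole ring. That ring also carries an ethyl group and a methyl group, and the ring nitrogen bonded to C2 bears a phenylene linker that ends in a hydroxypyridazine. On the metal, each pyridine ring of the bipyridine carries its tert-butyl group, and both ring nitrogens are bonded to Cu4. O3 is the methoxide oxygen, bonded to Cu4 and to its methyl carbon.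

The drawing leaves several questions open. How do the two drawn molecules lie at the start, and does C2 already touch the metal? At the start the two molecules form a single complex, and the aryl halide is not yet bound to Cu4 at the start, and its approach is part of the climb. Which spin state applies? All three points were computed as singlets.

The shape comes next. How far has the carbon-bromine bond gone along the path? C2-Br1 goes from 1.87 Å at the start to 2.16 Å at the transition state and to 2.89 Å at the end. Has the metal already reached both atoms at the transition state? At the saddle point Cu4-C2 is 2.02 Å, at the end 1.87 Å, and at the transition state Cu4-Br1 is 2.37 Å, at the end 2.30 Å. What angle do the two atoms make at the metal? The angle C2-Cu4-Br1 goes from 58° at the saddle to 87° at the end. How does the methoxide oxygen sit against the new carbon partner? At the saddle point the angle O3-Cu4-C2 is 97°, at the end 88°. Does O3 stay on Cu4 along the way? Cu4-O3 passes from 1.94 Å at the saddle to 1.84 Å at the end.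

The energies remain to be read. OrbMol v2 was fitted to ωB97M-V/def2-TZVPD; a small network taught at that level on similar steps corrected the electronic energies. The electronic energies hold no zero-point energy. Barriers are counted from the first minimum, in gas-phase electronic energy. The path from the complex requires a climb of 19.4 kcal/mol to the saddle point. The barrier is counted from one conformer and arrangement of the partners, and a lower one is not ruled out. The step ends 10.8 kcal/mol above its start, and the product complex faces a barrier that comes to 8.6 kcal/mol for the way back. The other steps of the cycle were left out. Copper holds one nitrogen of the chelating ligand only loosely at the end of this step.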